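Start with the groups on and next to the reacting atoms, and read them off this reaction: `C/[N:1]=[CH:8]/[C:6](F)=[CH:9]\[O:2][SiH:7](C)C>>C[N:1](/[CH:8]=[C:6](/F)[CH:9]=[O:2])[SiH:7](C)C`. As drawn, from left to right, this step is a 1,5-shift of a silyl group from oxygen to nitrogen. What sits on N1 in the reactant? You find a methyl group and a double bond to C8, and C8 carries one hydrogen. What sits on O2? You find C9 on one side and Si7 on the other. Si7 bears one hydrogen and two methyl groups. Where is the fluorine? It stands on C6, the central carbon of the open chain N1, C8, C6, C9, O2, and you can count five atoms in that chain. C6 is double-bonded to C9, and C9 carries one hydrogen. Now, which bonds change? N1-Si7 forms and O2-Si7 breaks. In the same step, C8-C6 rises to a double bond and C9-O2 rises to a double bond, while N1-C8 drops to a single bond and C6-C9 drops to a single bond. What is new in the product? N1 now bears the silyl group, and C9 now belongs to an aldehyde group. One level throughout, B3LYP-D3(BJ)/def2-SVP, gas phase, geometries and harmonic frequencies included; in this class one molecule passes through the saddle point; each barrier is taken from the reactant at its lowest located minimum. The zero-point energy is the vibrational energy left at absolute zero; the saddle point's share less the starting point's is added to the electronic barrier. This step's barrier goes from 6.1 kcal/mol in electronic energy to 6.8 kcal/mol with zero-point energy: by +0.7 kcal/mol. Counted over 65 of the class's steps, the correction has a median of +0.5 kcal/mol; the middle four fifths reach from +0.3 kcal/mol to +0.8 kcal/mol; the step told here lies inside that range. With 0.5 kcal/mol added, the electronic barrier met the barrier with zero-point energy within 0.3 kcal/mol in at least four of five counted steps; the same serves for a further step of the class. On this step the rule predicts 6.6 kcal/mol, the calculation finds 6.8 kcal/mol, 0.2 kcal/mol away, inside the margin.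

How often such an estimate holds was counted on some computed cases of the class; for further cases it may hold less often.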